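`[H]/N=C/[C:5](O[CH2:7][CH2:2][OH:1])=[O:9]`

On the carbonyl carbon C5 of this hydroxyethyl ester sit the carbonyl oxygen O9, the ester oxygen and an imine carbon; the ester oxygen is bonded to the methylene carbon C7, C7 to the methylene carbon C2, and C2 to the hydroxyl oxygen O1, which carries H1: `[H]/N=C/[C:5](O[CH2:7][CH2:2][OH:1])=[O:9]>>[H]/N=C/[C:5]1([OH:9])O[CH2:7]1.[O:1]=[CH2:2]`. A class here gathers steps in which the same bonds change; in this step a carbon-carbon bond forms, a hydrogen-oxygen bond forms, a carbon-carbon bond breaks, a hydrogen-oxygen bond breaks, a carbon-oxygen single bond becomes a double bond and a carbon-oxygen double bond becomes a single bond; its fellow members are steps that start from one molecule, from two public data sets, recomputed here. In the steps of one class the same bonds change and the same ones share an atom; the members have at most 10 non-hydrogen atoms. One molecule enters the step and two leave it. The hydroxyl hydrogen changes partners: O1-H1 breaks and O9-H1 forms. The chain is cut between its two methylene carbons, where C7-C2 breaks, and C7 bonds to the carbonyl carbon as C7-C5 forms. C5-O9 drops to a single bond, and C2-O1 rises to a double bond. At the saddle point the reacting atoms C5, O9, H1, O1, C2 and C7 form a ring of six atoms. New in the product `[H]/N=C/[C:5]1([OH:9])[CH2:7]O1` is a three-membered ring, an oxirane, made of C5, C7 and the oxygen that linked them in the ester; C5 now bears a hydroxyl group as well as the imine carbon. The other product, `[CH2:2]=[O:1]`, is formaldehyde, with C2 as its carbon and O1 as its oxygen. On geometries from B3LYP-D3(BJ)/def2-SVP throughout: electronic energies in the gas phase, with barriers from the minimum at the reactant end of the path. 78.1 kcal/mol at B3LYP/def2-SVP, 76.2 kcal/mol at B3LYP-D3(BJ)/def2-SVP: this step's barrier moves by -1.9 kcal/mol between the two. Its class, 178 steps computed alike, has a median of -0.9 kcal/mol for that change, with eight of ten from -1.9 kcal/mol to 0.0 kcal/mol: this step lies at the lower edge of that span. A median move of -0.9 kcal/mol is less than the scatter around it: the allowance counts for more than the median; what carries over to a next step computed alike is the barrier at B3LYP/def2-SVP plus the class's median, with an allowance of 1.0 kcal/mol, as an estimate of the barrier at B3LYP-D3(BJ)/def2-SVP: of the steps counted, eight of ten or more bear that out. Left as it stands, this step's 78.1 kcal/mol at B3LYP/def2-SVP lies 1.9 kcal/mol from its barrier at B3LYP-D3(BJ)/def2-SVP; the class's median added gives a sum of 77.2 kcal/mol, 1.0 kcal/mol away: within the allowance. This step is one of the 178 steps counted.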